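`C/[CH:4]=[CH:5]/[CH:8]=[CH:3]/C#N.N#C[CH:1]=[CH2:2]`

On seeing the two structures, the forecaster thought of a ring closure in one transition state. Both molecules carry a cyano group, and the forecaster reasoned that each cyano group would drain electron density from its own pi system. It reasoned that the usual complementarity of the two molecules should therefore be weak.

What would that do to the barrier? The forecaster expected a free-energy barrier above that of an unsubstituted pair, since it mistakenly took both molecules to be deactivated, whereas a cyano group normally activates a dienophile. It reasoned that bringing two molecules into one should add an entropy penalty.

Which of the two new bonds would be the shorter one at the saddle point? The forecaster argued, mistakenly, that the methyl group on C4 should make that end of the four-carbon unit the richer in electrons; in fact the cyano group on C3 makes C4 the electron-poor end. It reasoned that the unsubstituted methylene carbon C2 would accept electrons most readily. The forecaster concluded that C4-C2 should be the shorter contact and that C3-C1 should be the longer one. It thought that C3-C1 would be slowed by joining two carbons that each bear a cyano group.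

Where on the path would the saddle point lie? With one bond further on and the other only weakly made, the forecaster expected a central transition state.

Now the structures as drawn, and the names used from here on: partner A is `C/[CH:4]=[CH:5]/[CH:8]=[CH:3]/C#N`, which bears C3, C4, C5 and C8, and partner B is `[CH2:2]=[CH:1]C#N`, which bears C1 and C2. The whole step is `C/[CH:4]=[CH:5]/[CH:8]=[CH:3]/C#N.N#C[CH:1]=[CH2:2]>>C[C@@H:4]1[CH:5]=[CH:8][C@H:3](C#N)[C@H:1](C#N)[CH2:2]1`. C4 bears the methyl group, C3 and C1 each bear a cyano group, and C2 is a methylene end. C4-C2 forms and C3-C1 forms, so a cyclohexene results. The reacting atoms form a ring of six atoms at the transition state, and its shape is endo. The path has a single stage.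

How long is the contact at the methyl-bearing end? The optimised saddle point has C4-C2 at 2.09 Å at the transition state. On this distance, the forecast of 2.18 Å for C4-C2 is 0.09 Å longer than the calculated value and counts as a hit.

And the contact between the two cyano-bearing carbons? The same structure shows C3-C1 at 2.40 Å. The forecast of 2.42 Å for C3-C1 is 0.02 Å longer than the calculated value and counts as a hit.

How far have the bonds come by then? A convention is needed here: charges are IAO charges and bond orders are Wiberg bond orders in the IAO basis, at B3LYP-D3(BJ)/def2-SVP. In the calculation, C4-C2 has covered 45% of the way to its product bond order at the transition state, and C3-C1 has covered 29% of the way to its product bond order. For the pair, the two forming bonds have made 37% of their change in bond order on average. As for the place of the saddle point on the path, the blind forecast that the transition state would be central does not hold: the saddle point is early.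

How much charge passes between the two molecules? According to the computed charges, partner A has given up 0.06 e of charge at the transition state, and partner B has taken up 0.06 e of charge at the transition state.

How high is the climb? For what comes now, energies are given in free energy (low modes after Grimme, 1 M) at ωB97M-V/def2-TZVP//B3LYP-D3(BJ)/def2-SVP in the gas phase, unless something else is named, and a barrier is counted from the separated molecules. The product side is reached with a reaction energy of -22.4 kcal/mol in free energy (low modes after Grimme, 1 M) between the separate, relaxed molecules of the two sides at ωB97M-V/def2-TZVP//B3LYP-D3(BJ)/def2-SVP in the gas phase. The calculation finds a 34.8 kcal/mol barrier in free energy (low modes after Grimme, 1 M) above the separated molecules at ωB97M-V/def2-TZVP//B3LYP-D3(BJ)/def2-SVP in the gas phase. Set against that number, the blind forecast of 32.5 kcal/mol for the barrier in free energy (low modes after Grimme, 1 M) above the separated molecules at ωB97M-V/def2-TZVP//B3LYP-D3(BJ)/def2-SVP in the gas phase lies 2.3 kcal/mol under the calculated value.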